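`CC(=O)OCS[C:8]([O:7][CH2:5][CH:2]=[CH2:6])=[S:4]`

How do I read this step from its structures, and what does its energy say about a further step of the same class?

Start with the ring of six reacting atoms, S4, C8, O7, C5, C2 and C6, in this reaction: `CC(=O)OCS[C:8]([O:7][CH2:5][CH:2]=[CH2:6])=[S:4]>>CC(=O)OCS[C:8](=[O:7])[S:4][CH2:6][CH:2]=[CH2:5]`.

As drawn, from left to right, this step is a [3,3] rearrangement of an O-allylic thiono compound to the S-allylic thiolo compound, drawn as one step.

The reactant, `[CH2:6]=[CH:2][CH2:5][O:7][C:8](=[S:4])SCOC(C)=O`, is a dithiocarbonate whose allyl group is bonded through C5 to O7, with S4 as the thiocarbonyl sulfur on C8. The product, `[CH2:5]=[CH:2][CH2:6][S:4][C:8](=[O:7])SCOC(C)=O`, is again a dithiocarbonate: its allyl group is bonded through C6 to S4, and O7 is now the carbonyl oxygen on C8. On the product side, S4-C6 is the new bond, between the thiocarbonyl sulfur and the terminal alkene carbon C6. O7-C5 is gone, the bond that tied the allyl group to oxygen. At C8, C8-O7 rises to a double bond and S4-C8 drops to a single bond. Along the allyl chain, C5-C2 rises to a double bond and C2-C6 drops to a single bond. Outside the ring, C8 carries a second sulfur, and that sulfur bears the acetoxymethyl group. C5 and C6 are both unsubstituted methylene ends, and C2 carries one hydrogen.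

Each reaction energy is the difference between the reactant and the product, each at its lowest located minimum: what the product side has, less what the reactant side has; geometries, harmonic frequencies and energies are all computed at B3LYP-D3(BJ)/def2-SVP in the gas phase; in this class one molecule becomes another. For this step the calculation gives a reaction energy of -13.1 kcal/mol in electronic energy and of -13.8 kcal/mol with zero-point energy: its correction is -0.7 kcal/mol. Zero-point energy is what vibrations hold even at absolute zero; as many molecules leave as entered, and what changes is how stiff the vibrations are. Whatever the class, over 14,077 computed steps in which one molecule becomes another, the largest with 26 non-hydrogen atoms, the correction has a median of 0.0 kcal/mol, and four in five lie between -0.9 kcal/mol and +1.8 kcal/mol; where no class is known, nothing is added to the electronic reaction energy; keep a margin of 1.8 kcal/mol. The 344 steps counted for this class have their median correction at -0.8 kcal/mol, and four in five of the corrections lie between -1.0 kcal/mol and -0.7 kcal/mol; this step lies at the upper end of that range. The finer rule puts the reaction energy with zero-point energy of a further step of the class at its electronic reaction energy less 0.8 kcal/mol, margin 0.2 kcal/mol, as far as that range reaches from the median; neither margin says how accurate a reaction energy is at this level: each measures the spread of the correction. This step by the coarser rule: -13.1 kcal/mol unchanged, against -13.8 kcal/mol from the calculation, a gap of 0.7 kcal/mol, inside that rule's margin of 1.8 kcal/mol. The class's rule yields -13.1 kcal/mol less 0.8 kcal/mol, that is -13.9 kcal/mol, and leaves 0.1 kcal/mol to the computed -13.8 kcal/mol: inside the class's margin of 0.2 kcal/mol; the nearer estimate is the class's.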